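The drawn reaction `O=c1o[cH:9][cH:7][cH:6][c:4]1Cl.CS[C:8]#[CH:5]>>CS[C:8]1=[CH:5][C@@H:9]2OC(=O)[C@@:4]1(Cl)[CH:6]=[CH:7]2` is the chloro member of a pair. Its ring partner `O=c1o[cH:9][cH:7][cH:6][c:4]1Cl` carries a chlorine atom on C4, and C4 stands next to the carbonyl carbon of the lactone. C9 bears a hydrogen and is bonded to the ring oxygen. The alkyne `[CH:5]#[C:8]SC` has a methylthio group on C8 and a hydrogen on C5. The methyl member differs in one group: `C[c:4]1[cH:6][cH:7][cH:9]oc1=O` has a methyl group on C4 where the chloro member has chlorine, and it meets the same alkyne. Two bonds form, C4-C8 and C9-C5, and the varied group sits directly on an atom that gains a bond.

The forecaster reasoned that the methylthio group would feed electron density into the triple bond. It reasoned that the alkyne would push this density into an electron-poor ring. A chlorine atom on C4 was expected to pull electron density inductively and to lower the accepting orbital of the ring. It should also stabilize the negative charge gathering at C4. A methyl group should do the opposite on each count. The forecaster expected the chloro member to have the lower barrier and guessed the size of the gap.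

Energies are given in electronic energy at ωB97M-V/def2-TZVP//B3LYP-D3(BJ)/def2-SVP in the gas phase, unless something else is named, and a barrier is counted from the separated molecules. The blind forecast that the chloro member would have the lower barrier holds: the barrier in electronic energy above the separated molecules at ωB97M-V/def2-TZVP//B3LYP-D3(BJ)/def2-SVP in the gas phase for the chloro member, 21.0 kcal/mol, is lower than that for the methyl member, 23.1 kcal/mol. As for the size of the gap, the blind forecast of 2.5 kcal/mol for the gap by which the chloro member would lie below the other, both barriers taken in electronic energy above the separated molecules at ωB97M-V/def2-TZVP//B3LYP-D3(BJ)/def2-SVP in the gas phase, came out 0.4 kcal/mol too large, which counts as a hit. Going from chlorine to methyl on C4, the barrier in electronic energy above the separated molecules at ωB97M-V/def2-TZVP//B3LYP-D3(BJ)/def2-SVP in the gas phase of the methyl member lies 2.1 kcal/mol above that of the chloro member.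

By bond order is meant the Wiberg bond order in the IAO basis, at B3LYP-D3(BJ)/def2-SVP. The bond to ask about next is C4-C8, the one on the carbon that bears the varied group. The chloro member has C4-C8 measuring 2.74 Å at the transition state of the chloro member, and the methyl member has C4-C8 measuring 2.77 Å at the transition state of the methyl member. For C9-C5, the other new bond, the two members are about the same in the C9-C5 distance, the share of its change in bond order that C4-C8 has made and the share of its change in bond order that C9-C5 has made, all at the transition state. How far has each bond come inside its own member? Here C4-C8 at the transition state of the chloro member, 2.74 Å, is longer than C9-C5, 1.97 Å, and C9-C5 at the transition state of the methyl member, 1.95 Å, is shorter than C4-C8, 2.77 Å. In terms of progress, at the transition state of the chloro member, C4-C8 is less advanced than C9-C5, and at the transition state of the methyl member, C4-C8 is less advanced than C9-C5. Along the path, the transition state is early in both members.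

The step ends in the products `CSC1=C[C@H]2C=C[C@]1(Cl)C(=O)O2` and `CSC1=C[C@H]2C=C[C@]1(C)C(=O)O2`, and the reaction energy in electronic energy between the separate, relaxed molecules of the two sides at ωB97M-V/def2-TZVP//B3LYP-D3(BJ)/def2-SVP in the gas phase for the chloro member, -37.4 kcal/mol, and that for the methyl member, -36.9 kcal/mol, are about the same. Finally, the barrier in electronic energy above the separated molecules at B3LYP-D3(BJ)/def2-SVP in the gas phase for the methyl member, 15.2 kcal/mol, is higher than that for the chloro member, 13.3 kcal/mol.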